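How do I read this step from its structures, atom by atom?

Start with the groups at the reacting atoms in `CC[N+:8](=[CH2:5])[O-:7].CS(=O)(=O)[C:6]#[N:1]>>CC[N:8]1[CH2:5][N:1]=[C:6](S(C)(=O)=O)[O:7]1`: an ethyl group sits on N8, and a methylsulfonyl group sits on C6, bound through its sulfur. The step drawn here, read from left to right, is a 1,3-dipolar cycloaddition of a nitrone to a nitrile.

Two molecules stand on the left. In the nitrone `[CH2:5]=[N+:8]([O-:7])CC`, the methylene end C5 is double-bonded to N8, and O7 is single-bonded to N8; N8 carries a formal plus charge and O7 a formal minus charge. In the nitrile `CS(=O)(=O)[C:6]#[N:1]`, a triple bond joins C6 to N1, and N1 is a terminal atom with no substituent. One molecule stands on the right, `CC[N:8]1[CH2:5][N:1]=[C:6](S(C)(=O)=O)[O:7]1`, which has a five-membered ring of two carbons, two nitrogens and one oxygen, and carries no formal charges. Two bonds form: C5-N1 and O7-C6. The methylene carbon C5 lies between N8 and N1 in the ring, and O7 lies between N8 and C6. What is gone is bond multiplicity: C5-N8 drops to a single bond, and N1-C6, a triple bond on the left, is a double bond on the right.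

Reaction energies are differences between the separate, relaxed molecules of the two sides; all energies are electronic energies in the gas phase; both levels are run on one set of geometries, from B3LYP-D3(BJ)/def2-SVP. The reaction energy of this step is -35.1 kcal/mol at B3LYP-D3(BJ)/def2-SVP, -26.7 kcal/mol at B3LYP-D3(BJ)/def2-TZVP: the reaction energy shifts by +8.4 kcal/mol. Within the class, over 67 counted steps, the median shift is +7.3 kcal/mol, with eight of ten between +6.0 kcal/mol and +8.2 kcal/mol; among those counted, this step lies over that span. For a further step in this class, add 7.3 kcal/mol to the value at B3LYP-D3(BJ)/def2-SVP, and the result estimates its reaction energy at B3LYP-D3(BJ)/def2-TZVP; the margin is 1.3 kcal/mol, that span's farthest reach from its median; it is the shift's spread that the margin measures: how near either level comes to the true value is another matter. For this step the rule yields -35.1 kcal/mol plus 7.3 kcal/mol, that is -27.8 kcal/mol; the calculation at B3LYP-D3(BJ)/def2-TZVP has -26.7 kcal/mol; 1.1 kcal/mol apart, inside the margin; since the margin is the span's longer side, a step beyond the end nearer the median can still lie inside it.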